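How much does the barrier of this step depend on the level of theory I pick?

Start with the bonds, in `Clc1ccccc1-c1cccc[n:4]1.C[C:9](=[O:6])[O:7][OH:8]>>Clc1ccccc1-c1cccc[n+:4]1[O-:8].C[C:9]([OH:6])=[O:7]`: N4-O8 forms and H8-O6 forms, while O8-H8 breaks and O8-O7 breaks. As drawn, from left to right, this step is an oxidation of a pyridine at nitrogen to its N-oxide by a peracid.

Read the drawing atom by atom. N4 is the ring nitrogen of the pyridine, and the benzene ring bearing the chlorine stays attached to the carbon next to it, untouched by any of these changes. O8 is the outer oxygen of the peroxy group and carries H8. In the product O8 sits on N4, with a formal positive charge on N4 and a formal negative charge on O8. H8 ends up on O6, the carbonyl oxygen of the peracid. O7 stays on C9, where O7-C9 rises to a double bond and C9-O6 drops to a single bond, and what remains is acetic acid.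

Two questions are open now: how high is the saddle point, and how far apart are the numbers from one level to the next? The saddle point and the minima on both sides were optimised at B3LYP-D3(BJ)/def2-SVP, and every other level here is a single point on those structures. Barriers are counted from the separated molecules; unless something else is named they are given in electronic energy, in the gas phase, at B3LYP-D3(BJ)/def2-SVP. The optimisation itself arrives at a barrier in electronic energy above the separated molecules at B3LYP-D3(BJ)/def2-SVP in the gas phase that comes to 10.5 kcal/mol.

Now the other levels, one at a time. With the basis set changed, the calculation has a barrier in electronic energy above the separated molecules at B3LYP-D3(BJ)/def2-TZVP//B3LYP-D3(BJ)/def2-SVP in the gas phase that comes to 12.8 kcal/mol. Next comes a barrier in electronic energy above the separated molecules at PBE0-D3(BJ)/def2-TZVP//B3LYP-D3(BJ)/def2-SVP in the gas phase that comes to 17.2 kcal/mol. The third single point yields a barrier in electronic energy above the separated molecules at ωB97M-V/def2-TZVP//B3LYP-D3(BJ)/def2-SVP in the gas phase that comes to 21.6 kcal/mol. The last one, on a basis set of its own, gives a barrier in electronic energy above the separated molecules at ωB97X-D/6-311+G(d,p)//B3LYP-D3(BJ)/def2-SVP in the gas phase that comes to 18.3 kcal/mol.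

And the two sides of the reaction, how far apart are they? The step as a whole carries a -24.5 kcal/mol reaction energy in electronic energy between the separate, relaxed molecules of the two sides at B3LYP-D3(BJ)/def2-SVP in the gas phase. The single points begin with a -23.4 kcal/mol reaction energy in electronic energy between the separate, relaxed molecules of the two sides at B3LYP-D3(BJ)/def2-TZVP//B3LYP-D3(BJ)/def2-SVP in the gas phase. The sequence continues with a -24.6 kcal/mol reaction energy in electronic energy between the separate, relaxed molecules of the two sides at PBE0-D3(BJ)/def2-TZVP//B3LYP-D3(BJ)/def2-SVP in the gas phase. Then stands a -20.5 kcal/mol reaction energy in electronic energy between the separate, relaxed molecules of the two sides at ωB97M-V/def2-TZVP//B3LYP-D3(BJ)/def2-SVP in the gas phase. The series closes with a -24.8 kcal/mol reaction energy in electronic energy between the separate, relaxed molecules of the two sides at ωB97X-D/6-311+G(d,p)//B3LYP-D3(BJ)/def2-SVP in the gas phase.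

So to your question itself: how large is the gap between each level and the one that found the structures? Set against B3LYP-D3(BJ)/def2-SVP, B3LYP-D3(BJ)/def2-TZVP//B3LYP-D3(BJ)/def2-SVP raises the barrier, counted from the separated molecules, by 2.3 kcal/mol, both in electronic energy in the gas phase. For the next level, set against B3LYP-D3(BJ)/def2-SVP, PBE0-D3(BJ)/def2-TZVP//B3LYP-D3(BJ)/def2-SVP raises the barrier, counted from the separated molecules, by 6.7 kcal/mol, both in electronic energy in the gas phase. In the same way, set against B3LYP-D3(BJ)/def2-SVP, ωB97M-V/def2-TZVP//B3LYP-D3(BJ)/def2-SVP raises the barrier, counted from the separated molecules, by 11.1 kcal/mol, both in electronic energy in the gas phase. And finally, set against B3LYP-D3(BJ)/def2-SVP, ωB97X-D/6-311+G(d,p)//B3LYP-D3(BJ)/def2-SVP raises the barrier, counted from the separated molecules, by 7.8 kcal/mol, both in electronic energy in the gas phase.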